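Two small molecules, and I start with what hangs on each reacting atom. The first is `[CH2:2]=[S+:5][O-:3]`, a chain of three atoms. C2 is a bare methylene end, carrying two hydrogens and a double bond to S5. S5 has a formal plus charge and is joined to O3, which has a formal minus charge and carries nothing else. The second is the internal alkyne `C[C:8]#[C:1]c1cc(F)cc(F)c1`. C8 carries a methyl group. C1 carries a phenyl ring with two fluorines, both meta to the alkyne. Neither alkyne carbon has a hydrogen on it, so whatever attaches lands on a substituted carbon.

The whole change as drawn is `[CH2:2]=[S+:5][O-:3].C[C:8]#[C:1]c1cc(F)cc(F)c1>>C[C:8]1=[C:1](c2cc(F)cc(F)c2)[O:3][S:5][CH2:2]1`.

The step drawn here, read from left to right, is a 1,3-dipolar cycloaddition of a sulfine (a thiocarbonyl oxide) to an alkyne.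

Two bonds form, C2-C8 and O3-C1. So the methylene end goes to the carbon with the methyl group, and the oxygen goes to the carbon with the aryl ring. C2-S5 drops to a single bond, and C8-C1 goes from the drawn triple bond to a drawn double bond. The drawn product has a five-membered ring, with the methyl group and the aryl ring on its carbon-carbon double bond. In that ring S5 sits between O3 and C2, and no formal charge is left on any atom.

Three things stay open here: where the transition state lies, what the barrier comes to, and how the two new bonds share out the work.

Energies are given in electronic energy at B3LYP-D3(BJ)/def2-SVP in the gas phase, unless something else is named, and a barrier is counted from the complex of the two partners. The charges are IAO charges and the bond orders are of Wiberg's kind, in the IAO basis.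

The atoms to watch are C2 and C8, and O3 and C1. 2% into the stretch of the path in which the bonds change, the electronic energy at B3LYP-D3(BJ)/def2-SVP in the gas phase stands at 12.7 kcal/mol above the complex of the two partners; C2-C8 is 2.52 Å long (bond order 0.08), O3-C1 is 2.70 Å long (0.05).

Where does the transition state lie? The transition state comes at 26% of the stretch of the path in which the bonds change.

How high is the barrier? The calculation finds a barrier in electronic energy above the complex of the two partners at B3LYP-D3(BJ)/def2-SVP in the gas phase that comes to 20.1 kcal/mol. Next to that comes a barrier in electronic energy above the complex of the two partners at ωB97M-V/def2-TZVP//B3LYP-D3(BJ)/def2-SVP in the gas phase that comes to 27.4 kcal/mol.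

Do C2-C8 and O3-C1 change together or one after the other? Along the path C2-C8 changes before O3-C1.

Back to the same two pairs of atoms, C2 with C8 and O3 with C1. 97% into the stretch of the path in which the bonds change, the electronic energy at B3LYP-D3(BJ)/def2-SVP in the gas phase stands at 33.0 kcal/mol below the complex of the two partners; C2-C8 is 1.53 Å long (bond order 0.99), O3-C1 is 1.49 Å long (0.94). At 97% of that stretch the path is not yet at its end: the energy there lies 21.0 kcal/mol above the minimum at the product end of the path. The step as a whole has a reaction energy in electronic energy between the minima at the two ends of the path at B3LYP-D3(BJ)/def2-SVP in the gas phase that comes to -54.0 kcal/mol. Oxidised sulfur needs a larger basis than def2-SVP. On the same geometries the more reliable ωB97M-V/def2-TZVP gives this step a reaction energy of -45.5 kcal/mol.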